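`C[C:9]1=[C:8](c2ncco2)[CH2:1][N:4]=[N:2][CH2:5]1>>C[C:9]([C:8](c1ncco1)=[CH2:1])=[CH2:5].[N:4]#[N:2]`

`C[C:9]1=[C:8](F)[CH2:1][N:4]=[N:2][CH2:5]1>>C[C:9]([C:8](F)=[CH2:1])=[CH2:5].[N:4]#[N:2]`

As drawn, from left to right, either reaction is a retro-Diels-Alder loss of dinitrogen from a 3,6-dihydropyridazine to a diene.

The two structures differ at one position: C8 carries an oxazol-2-yl group in the oxazol-2-yl member and a fluorine atom in the fluoro member. Each reactant is a ring of six atoms, read round as C1, N4, N2, C5, C9 and C8, with a double bond between the two nitrogens and another between C8 and C9. C9 carries a methyl group, and C1 and C5 are methylene carbons. In both members, C1-N4 and C5-N2 break, and no bond forms between atoms that were apart. C1-C8 and C9-C5 each rise to a double bond, C8-C9 drops to a single bond, and N2-N4 becomes a triple bond. The varied group sits on C8, which itself forms and breaks no bond and stands next to C1, one of the two carbons whose bond to nitrogen breaks. The oxazol-2-yl group is a five-membered ring joined to C8 through the carbon between its nitrogen and its oxygen. The products are dinitrogen, from N2 and N4, and an open-chain diene that keeps the methyl group on C9 and the varied group on C8.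

The kind of energy and the level stay the same throughout: electronic energy, at B3LYP-D3(BJ)/def2-SVP; the geometries come from the gas phase for both media; a gap is called only where it is larger than 1.0 kcal/mol; the two barriers have the same kind of zero: the reactant at its lowest located minimum.

For the oxazol-2-yl member the barrier in the gas phase is 11.8 kcal/mol, for the fluoro member it is 10.7 kcal/mol; the fluoro member's is the lower by 1.1 kcal/mol.

In a conductor-like polarizable continuum model of acetonitrile the calculation gives 14.0 kcal/mol for the oxazol-2-yl member and 12.5 kcal/mol for the fluoro member, a gap of 1.5 kcal/mol with the fluoro member as the lower.

The change from the gas phase to the conductor-like model of acetonitrile moves the oxazol-2-yl member's barrier by +2.2 kcal/mol and the fluoro member's by +1.8 kcal/mol; the fluoro member's barrier less the oxazol-2-yl member's makes a gap of -1.1 kcal/mol before the change and of -1.5 kcal/mol after, a move of 0.4 kcal/mol.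

With 315 pairs of 253 reactions of this class counted, the same change of medium moves a barrier by 1.9 kcal/mol in the median and a pair's gap by 0.4 kcal/mol, sizes without sign; eight of ten gaps move by 0.8 kcal/mol or less; of the 144 pairs with a called gap in the gas phase the order is the same in the conductor-like model of acetonitrile for 124, the other way round for 1 and too close to call for 19; this pair is among those counted.

For a further pair of this class, what the gap is in the gas phase serves as the estimate in the conductor-like model of acetonitrile, and eight of ten stay within 0.8 kcal/mol of that; the barriers themselves move at least twice as far: 1.9 kcal/mol in the median against 0.4 kcal/mol; none of these numbers says how accurate the continuum model is.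

For this pair the gap's move is 0.4 kcal/mol: within the 0.8 kcal/mol that covers eight cases of ten; the fluoro member has the lower barrier in the gas phase and in the conductor-like model of acetonitrile alike: the order holds.

How often such an estimate holds was counted on some computed cases of the class; for further cases it may hold less often.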